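On one side of this case stands the nitrile sulfide `[S-:7][N+:1]#[C:9]c1ccc(Cl)cc1`: a para-chlorophenyl ring is bonded to C9, C9 is triply bonded to N1, and N1 is bonded to the terminal sulfur S7. As drawn, N1 carries a formal positive charge and S7 a formal negative charge. On the other side stands the vinylthiazole `[CH2:6]=[CH:3]c1nccs1`, which carries no formal charge. Its C3 is the vinyl carbon that bears the thiazole ring, attached at the ring carbon between the ring nitrogen and the ring sulfur, and its C6 is the terminal methylene carbon. C3 holds one hydrogen and C6 holds two. With labels on the reacting atoms, the two molecules give one product: `Clc1ccc([C:9]#[N+:1][S-:7])cc1.c1csc([CH:3]=[CH2:6])n1>>Clc1ccc([C:9]2=[N:1][S:7][C@H:3](c3nccs3)[CH2:6]2)cc1`.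

The product contains a new five-membered ring made of three carbons, one nitrogen and one sulfur, and it keeps both aromatic substituents of the starting molecules. Which atoms must join for that ring to close? Going round the ring from the carbon that bears the chlorophenyl group, the atoms are C9, N1, S7, C3 and C6. The new bond C9-C6 therefore joins the methylene end of the vinyl group to the carbon of the nitrile sulfide, and the new bond S7-C3 joins the terminal sulfur to the carbon that bears the thiazole ring. N1 stays bonded to S7 and ends up doubly bonded to C9. C6 is a methylene group in the product as well, and C3 is a stereocentre as drawn. The drawing fixes the connectivity; the height of the barrier lies with the calculation.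

Each number in a solvent rests on single points at the gas-phase geometries, in electronic energy at B3LYP-D3(BJ)/def2-SVP, and is set against the gas phase; the barrier is counted from the complex of the two partners; up to 0.5 kcal/mol counts as about the same. For this step the calculation finds a barrier of 13.1 kcal/mol in the gas phase. Acetonitrile raises the barrier by 0.4 kcal/mol in the conductor-like model and raises it by 0.1 kcal/mol in SMD: both count as about the same as in the gas phase. Toluene raises the barrier by 0.2 kcal/mol in the conductor-like model and raises it by 0.2 kcal/mol in SMD: both count as about the same as in the gas phase. Acetonitrile and toluene leave the barrier about where the other does, 0.2 kcal/mol apart, both in the conductor-like model. The charges are IAO charges. The labelled atoms are C9, the carbon bearing the chlorophenyl ring, N1 and S7 of the nitrile sulfide, C3, the carbon bearing the thiazole ring, and C6, the methylene carbon; at them C9-C6 and S7-C3 form, C9-N1 goes from a triple to a double bond, and C6-C3 drops to a single bond. Signs aside, the labelled atoms bear about as much charge at the transition state as at the reactant end of the path. In every 100 steps computed alike whose labelled atoms bear about as much charge, signs aside, at the transition state, acetonitrile in the conductor-like model lowers the barrier in 51, raises it in 16 and leaves it about the same in 33: this step belongs to the 33 with about the same barrier; in SMD acetonitrile leaves this step's barrier about the same.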